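A: The step reads `[Pd+:6](<-[OH:4][B-:1]1([c:3]2ccc(F)cc2)OCCO1)(<-[P:2](C(C)(C)C)(C(C)(C)C)C(C)(C)C)[c:5]1nnc(N/N=C(\C)c2ccc(cc2)[N+]([O-])=O)c2ccccc21>>[Pd:6](<-[P:2](C(C)(C)C)(C(C)(C)C)C(C)(C)C)([c:3]1ccc(F)cc1)([c:5]1nnc(c2ccccc21)N/N=C(\C)c1ccc(cc1)[N+]([O-])=O)<-[OH:4][B:1]1OCCO1`. The bond Pd6-C3 is completed, and C3-B1 is lost. Behind both geometries and energies stands a neural network potential, OrbMol v2.

B: What sits on palladium in the drawing?

A: Pd6 holds P2, the hydroxyl oxygen O4, and C5 of a ring with two adjacent nitrogens, fused to a benzene ring and carrying a hydrazone arm that ends in a nitrophenyl group. P2 belongs to tri-tert-butylphosphine.

B: And what sits on boron?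

A: B1 carries O4, the fluorophenyl ring through C3, and two oxygens of a five-membered ring. The drawing leaves it out, but C3 bridges B1 and Pd6 from the start. What happens here is an aryl transfer from boron to palladium (a transmetalation).

B: The forecaster saw the drawing alone and read the start as a zwitterion, with a cationic metal and an anionic boron, and judged that moving the fluoroaryl group to Pd6 cancelled that charge separation and gave a strong driving force. C3 already sat at the vacant site opposite P2, the forecaster reasoned, and needed only a short slide with little reorganisation. The fluorine weakened the aryl as a nucleophile a little, but the electrophilic metal and the electron-poor group at C5 made up for it, and the forecaster settled on a low barrier. At the transition state the forecaster pictured the ring bridging Pd6 and B1, standing roughly perpendicular to the coordination plane, with C3-B1 stretched and the Pd6-C3 contact still longer than the finished bond. In the product the forecaster saw B1 as a planar neutral ester held weakly through O4, and the new aryl opposite the phosphine in a crowded, costly pairing. That offset part of the gain, and the forecaster committed to a moderate release of energy.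

A: Gas-phase electronic energy is meant, measured from the starting form. The computation finds a barrier of 9.3 kcal/mol. The path started from one starting conformer.

B: For the barrier the forecast came to 9.0 kcal/mol, 0.3 kcal/mol too low. The potential imitates ωB97M-V/def2-TZVPD.

A: Where does the step end up?

B: Counted from the start, the final form is 2.3 kcal/mol lower. The profile also carries 11.6 kcal/mol for the reverse step. On end minus start the forecaster gave -14.0 kcal/mol, which is 11.7 kcal/mol too low.

A: What does the saddle point look like?

B: Around Pd6, C3 faces P2 and O4 faces C5 at the top of the barrier. Pd6-C3 is 2.35 Å in the starting form, 2.14 Å at the top of the barrier and 2.04 Å in the final form. The guess for the forming bond at the transition state, 2.20 Å, lay 0.06 Å too long.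

A: And the breaking bond?

B: In the starting form C3-B1 is 1.64 Å, at the top of the barrier 2.00 Å. On the breaking bond at the transition state the forecaster said 1.90 Å, which is 0.10 Å too short.

A: What do the atoms around it do?

B: B1-O4 is 1.55 Å in the starting form, 1.46 Å at the top of the barrier and 1.39 Å in the final form. The total of the angles between the oxygens at B1 reads 342° at the top of the barrier, against 325° in the starting form and 360° in the final form. Pd6-P2 comes to 2.40 Å at the top of the barrier, against 2.34 Å in the starting form and 2.47 Å in the final form. Pd6-O4 runs from 2.17 Å in the starting form to 2.21 Å at the top of the barrier. The angle C5-Pd6-C3 is 96° in the starting form, 86° at the top of the barrier and 80° in the final form.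

A: Just this one step of the cycle was calculated.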